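Notes to self on the allyl cyanate shift. Start from `Clc1ccccc1[C@@H:3]([CH:4]=[CH2:1])[O:8][C:2]#[N:9]`, end at `Clc1ccccc1/[CH:3]=[CH:4]/[CH2:1][N:9]=[C:2]=[O:8]`.

On seeing the structures, the forecaster thought of a sigmatropic shift in which the allyl fragment would move from the oxygen end of the cyanate group to its nitrogen end. What the drawings give anyway: O8-C3 breaks, N9-C1 forms. C3-C4 and C2-O8 rise to double bonds, C4-C1 drops to a single bond, N9-C2 drops from a triple to a double bond. The cyanate group becomes an isocyanate group, and the reacting atoms form a ring of six atoms at the saddle point.

The forecaster's reasoning then went through the substituents. C3 is benzylic and carries the ortho-chlorophenyl ring. The forecaster reasoned that loosening the bond to oxygen would put partial positive character on C3, which the ring should spread out. It reasoned that cleavage could therefore run in front of bond making. The oxygen-carbon distance was expected to be clearly stretched, while the nitrogen-carbon contact should still be long.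

Second line of thought: the energy balance. The forecaster argued that going from cyanate to isocyanate should release energy by itself, and that the product alkene would add conjugation with the aryl ring. A step that runs so strongly toward product should, in the forecaster's view, have its transition state on the reactant side.

Third, the height of the barrier. The forecaster thought the linear cyanate terminus would be well placed to meet the alkene end, and that the benzylic position should bring the barrier down further.

Now to the calculation, geometry before energies. The breaking bond starts out with O8-C3 measuring 1.48 Å at the reactant end of the path. The optimised saddle point has O8-C3 measuring 1.99 Å at the transition state. The forecast of 2.15 Å for O8-C3 is 0.16 Å longer than the calculated value.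

The other end of the ring is the contact between the cyanate nitrogen and the methylene terminus. Here the saddle point shows N9-C1 measuring 2.67 Å, to be set against N9-C1 measuring 1.44 Å at the product end of the path. On this distance, the blind forecast of 2.30 Å for N9-C1 at the transition state is 0.37 Å shorter than the calculated value.

How far has each bond come? A convention is needed for that: by bond order is meant the Wiberg bond order in the IAO basis, by charge the IAO charge, at B3LYP-D3(BJ)/def2-SVP. The computed structure carries an O8-C3 bond order of 0.36 at the transition state and an N9-C1 bond order of 0.11. In terms of progress, O8-C3 has made 57% of its change in bond order, and N9-C1 has made 11% of its change in bond order. The allyl part has a C3-C4 bond order of 1.26 and a C4-C1 bond order of 1.70; the cyanate part has a C2-O8 bond order of 1.46 and an N9-C2 bond order of 2.46. On average the two forming and breaking bonds stand at 34% of their change in bond order. As for where the saddle point sits on the path, the blind forecast that the transition state would be early holds: the saddle point is early.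

Charges, for my own reference, each next to its starting value. Oxygen goes from -0.30 e on O8 at the reactant end of the path to -0.40 e on O8 at the transition state. Nitrogen goes from -0.31 e on N9 at the reactant end of the path to -0.40 e on N9 at the transition state.

Energies come at the end. Convention: energies are given in electronic energy with zero-point energy at PBE0-D3(BJ)/def2-SVP//B3LYP-D3(BJ)/def2-SVP in the gas phase, unless something else is named, and a barrier is counted from the reactant at its lowest located minimum. For the balance of the step the calculation finds a reaction energy in electronic energy with zero-point energy between the separate, relaxed molecules of the two sides at PBE0-D3(BJ)/def2-SVP//B3LYP-D3(BJ)/def2-SVP in the gas phase that comes to -35.5 kcal/mol. The barrier depends on the functional and basis set, worth keeping all values on one line: with the saddle point and the minima on both sides kept as optimised at B3LYP-D3(BJ)/def2-SVP, the barrier in electronic energy with zero-point energy above the reactant at its lowest located minimum in the gas phase comes to 9.5 kcal/mol at B3LYP-D3(BJ)/def2-SVP, 8.2 kcal/mol at B3LYP-D3(BJ)/6-31G(d), 6.9 kcal/mol at B3LYP-D3(BJ)/def2-TZVP, 17.0 kcal/mol at M06-2X/6-311+G(d,p) and 13.1 kcal/mol at PBE0-D3(BJ)/def2-SVP. Against that final entry, the blind forecast of 21.0 kcal/mol for the barrier in electronic energy with zero-point energy above the reactant at its lowest located minimum at PBE0-D3(BJ)/def2-SVP//B3LYP-D3(BJ)/def2-SVP in the gas phase lies 7.9 kcal/mol over the calculated value. For steps of this kind the more reliable ωB97M-V/def2-TZVP puts the reaction energy about 7 kcal/mol higher than PBE0-D3(BJ)/def2-SVP does, which would make it about -28 kcal/mol with zero-point energy for this step.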